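The question is what the step `CN1[C@@H]2C[N:7](Cc3c(C1=O)[nH]c1ccccc13)CC2.[CH3:6][Br:1]>>CN1C(=O)c2[nH]c3ccccc3c2C[N@+:7]2([CH3:6])CC[C@H]1C2.[Br-:1]` does to its bonds, what its transition state looks like and how high its barrier is.

N7-C6 forms and C6-Br1 breaks, and these are the two bonds that change. In kind, the step is a halide displacement at carbon by a tertiary amine. Both bonds share the atom C6, the one carbon of the bromomethane, which carries three hydrogens and Br1. In the substrate N7 has three carbon neighbours, each of them a methylene carbon, and it bears no hydrogen. In the product N7 has four carbon neighbours and a formal positive charge, and it is drawn as a stereocentre. Br1 appears there as bromide, with a formal negative charge and bonded to nothing.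

Three matters are open. What do the distances and the angle at C6 look like at the transition state? How much of each bond is present there? Which of the two molecules gives up charge?

For comparison, the bromomethane has a C6-Br1 distance of 1.94 Å at the reactant end of the path, and the product has N7-C6 of length 1.50 Å at the product end of the path. The optimised transition state has 1.94 Å for N7-C6 and 2.45 Å for C6-Br1 in the transition structure, together with an angle N7-C6-Br1 of 179° at the saddle.

Now the bond orders, and for these GFN2-xTB supplied the Wiberg bond orders and the charges. The same structure has an N7-C6 bond order of 0.37 at the saddle, beside a C6-Br1 bond order of 0.57.

Which partner supplies the electrons for the new bond at N7? In the calculation, the substrate has given up charge at the saddle point, and the bromomethane has taken up charge at the saddle point.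

What remains is the height of the barrier. For that number, barriers start from the separated molecules, as gas-phase electronic energy, if nothing else is said. The neural network potential OrbMol v2 gave both geometries and energies. The calculation gives this step a 22.1 kcal/mol barrier. The path began from a single starting conformer. The potential imitates ωB97M-V in def2-TZVPD.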